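Let's begin with the drawing, and you read it with me: `C[C:4]1([N+:8](C)(C)[O-:9])CC[CH2:6]1>>C[C:4]1=[CH:6]CC1.C[N:8](C)[OH:9]`. You see a four-membered ring, and C4 is one of its carbons. C4 carries a methyl group and N8. N8 carries two methyl groups and O9, with a positive formal charge on N8 and a negative one on O9. Next to C4 in the ring stands C6, and C6 carries H6. What must happen? H6-O9 forms, H6-C6 breaks, C4-N8 breaks and C6-C4 rises to a double bond.

Now make one change. Put an isopropyl group on C4 in place of the methyl group, and you have `CC(C)[C:4]1([N+:8](C)(C)[O-:9])CC[CH2:6]1`. The new group stands on a reacting atom, the atom whose bond to N8 breaks.

What should that change do? The forecaster reasoned that the isopropyl group would push the reactant up in energy and that this push should ease during the flattening of C4. It reasoned that a branched group should also support the new double bond a touch more than a methyl group. The forecaster argued that twisting in the tight cyclic array could take back part of that gain. The forecaster concluded that the isopropyl member would have the lower barrier, and it judged how wide that gap should be.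

Unless the sentence names something else, read every energy as electronic energy at ωB97M-V/def2-TZVP on geometries from B3LYP-D3(BJ)/def2-SVP in the gas phase and every barrier as measured from the reactant at its lowest located minimum. On the direction of the effect, the blind forecast that the isopropyl member would have the lower barrier holds: the barrier in electronic energy above the reactant at its lowest located minimum at ωB97M-V/def2-TZVP//B3LYP-D3(BJ)/def2-SVP in the gas phase for the isopropyl member, 27.9 kcal/mol, is lower than that for the methyl member, 33.6 kcal/mol. The blind forecast of 1.5 kcal/mol for the gap by which the isopropyl member would lie below the other, both barriers taken in electronic energy above the reactant at its lowest located minimum at ωB97M-V/def2-TZVP//B3LYP-D3(BJ)/def2-SVP in the gas phase, came out 4.2 kcal/mol too small. What, then, does the swap on C4 do to the barrier? The barrier in electronic energy above the reactant at its lowest located minimum at ωB97M-V/def2-TZVP//B3LYP-D3(BJ)/def2-SVP in the gas phase of the isopropyl member lies 5.7 kcal/mol below that of the methyl member.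

Now go to the two transition states. The group was changed on C4. The next bond to ask about is C4-N8. How long is it at each saddle point? C4-N8 at the transition state of the methyl member, 2.21 Å, is shorter than that bond at the transition state of the isopropyl member, 2.25 Å. Then take the hydrogen on its way from C6 to O9. For the methyl member you find lengths of 1.29 Å for H6-O9 and 1.31 Å for H6-C6 and 2.21 Å for C4-N8 at the transition state of the methyl member. For the isopropyl member you find lengths of 1.31 Å for H6-O9 and 1.29 Å for H6-C6 and 2.25 Å for C4-N8 at the transition state of the isopropyl member.

How far has each bond come? For that question, bond orders are Wiberg bond orders in the IAO basis, at B3LYP-D3(BJ)/def2-SVP. Look at the hydrogen in each member. H6-C6 and H6-O9 are about equally far along at the transition state of the methyl member, and at the transition state of the isopropyl member, H6-C6 and H6-O9 are about equally far along. In the isopropyl member you can also set the hydrogen against the nitrogen: at the transition state of the isopropyl member, H6-C6 is less advanced than C4-N8. Put the two members side by side and the two members are about the same in the H6-O9 distance, the H6-C6 distance, the share of its change in bond order that H6-O9 has made, the share of its change in bond order that H6-C6 has made and the share of its change in bond order that C4-N8 has made, all at the transition state. And the place of the saddle point on the path? The transition state is central in both members.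

Where does the step end, once the two molecules have separated? The reaction energy in electronic energy between the separate, relaxed molecules of the two sides at ωB97M-V/def2-TZVP//B3LYP-D3(BJ)/def2-SVP in the gas phase for the methyl member, 11.9 kcal/mol, is higher than that for the isopropyl member, 5.8 kcal/mol. And what of the barriers at the level used for the geometries? The barrier in electronic energy above the reactant at its lowest located minimum at B3LYP-D3(BJ)/def2-SVP in the gas phase for the methyl member, 23.5 kcal/mol, is higher than that for the isopropyl member, 17.9 kcal/mol.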